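`COC=[C:1]=[O:7].CC(C)[C:5](C)=[C:8]=O`

In this case two ketenes combine. In methoxyketene the central ketene carbon C1 carries the oxygen O7, and next to C1 stands a carbon that holds a methoxy group and one hydrogen. In the other ketene the terminal carbon C5 carries a methyl group and an isopropyl group, and the central carbon C8 holds that molecule's oxygen. The reaction is `COC=[C:1]=[O:7].CC(C)[C:5](C)=[C:8]=O>>CO/C=[C:1]1\[O:7][C:8](=O)[C@:5]1(C)C(C)C`.

Each ketene offers two cumulated double bonds, one between carbons and one between carbon and oxygen, so the two reactants hold four candidates between them. The product shows which of them react. Methoxyketene reacts at its carbon-oxygen double bond: C1-O7 drops to a single bond, and C1 keeps its double bond to the carbon with the methoxy group, now exocyclic. The other ketene reacts at its carbon-carbon double bond: C5-C8 drops to a single bond, and C8 keeps its double bond to its own oxygen. Two new bonds close the ring. C1-C5 forms between the central carbon of methoxyketene and the substituted end of the other ketene, and C8-O7 forms between the central carbon of the other ketene and the oxygen of methoxyketene. Counting round the product, the ring holds C1, O7, C8 and C5, four atoms, so it is a four-membered lactone with O7 as the ring oxygen and C8 as the carbonyl carbon. C5 now bears four different groups, and the drawing marks it as a stereocentre. The product holds every atom of both ketenes.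

How high is the saddle point between the two ketenes and this ring? Energies are electronic, at B3LYP-D3(BJ)/def2-SVP; the barrier is counted from the complex of the two partners; each number in a solvent rests on single points at the gas-phase geometries and is set against the gas phase; 0.5 kcal/mol or less counts as about the same. The calculation gives this step a barrier of 12.1 kcal/mol in the gas phase. For acetonitrile, the conductor-like model lowers the barrier by 4.9 kcal/mol; SMD lowers it by 4.2 kcal/mol. For toluene, the conductor-like model lowers the barrier by 2.5 kcal/mol; SMD lowers it by 1.6 kcal/mol. Acetonitrile leaves the barrier 2.4 kcal/mol below where toluene leaves it, both in the conductor-like model. By charge is meant the IAO charge. The labelled atoms are C1 and O7 of methoxyketene and C5 and C8 of the other ketene; at them C1-C5 and C8-O7 form, and C5-C8 and C1-O7 each drop to a single bond. Signs aside, the labelled atoms bear 0.11 e more charge at the transition state than at the reactant end of the path. Take 100 steps computed alike whose labelled atoms bear over 0.10 e more charge, signs aside, at the transition state: acetonitrile in the conductor-like model lowers the barrier in 64 of them, leaves it about the same in 20 and raises it in 16; this step is among the 64 with the lower barrier; in SMD acetonitrile lowers this step's barrier.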